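`COC(OC)[C@@H:4]([CH:3]=[CH2:8])[O:9][C:1](C(F)(F)F)=[NH:7]`

C1 carries the trifluoromethyl group, a single bond to O9 and a double bond to N7. C4 carries O9 and the dimethyl acetal group, and next to it stands the alkene C3 and C8, with C8 at the terminal position. The whole step as drawn is `COC(OC)[C@@H:4]([CH:3]=[CH2:8])[O:9][C:1](C(F)(F)F)=[NH:7]>>COC(OC)/[CH:4]=[CH:3]\[CH2:8][NH:7][C:1](C(F)(F)F)=[O:9]`.

As drawn, from left to right, this step is a [3,3]-sigmatropic rearrangement of an allylic imidate to an amide (the Overman type).

N7-C8 forms and O9-C4 breaks. The reacting atoms form a ring of six atoms, and the transition state is a chair.

The forecaster assumed that a thermal shift of this kind would be slow without a metal. It also reasoned that the acetal group would have to sit axial in the chair on the path to the cis alkene. That placement should push the barrier up. For the whole step, the forecaster reasoned that trading the carbon-nitrogen double bond for a carbon-oxygen double bond would pay strongly. Turning a terminal alkene into an internal one should help as well. The cis alkene should take some of that back.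

What follows is electronic energy at ωB97M-V/def2-TZVP on geometries from B3LYP-D3(BJ)/def2-SVP in the gas phase, with each barrier counted from the reactant at its lowest located minimum, wherever nothing else is named. The step has to cross a 32.9 kcal/mol barrier above the reactant at its lowest located minimum, in electronic energy at ωB97M-V/def2-TZVP//B3LYP-D3(BJ)/def2-SVP in the gas phase. On the height of this climb, the blind forecast of 30.0 kcal/mol for the barrier in electronic energy above the reactant at its lowest located minimum at ωB97M-V/def2-TZVP//B3LYP-D3(BJ)/def2-SVP in the gas phase lies 2.9 kcal/mol under the calculated value.

Next comes a 32.3 kcal/mol barrier above the reactant at its lowest located minimum, in electronic energy with zero-point energy at ωB97M-V/def2-TZVP//B3LYP-D3(BJ)/def2-SVP in the gas phase. The thermal terms bring a 31.8 kcal/mol barrier above the reactant at its lowest located minimum, in enthalpy at ωB97M-V/def2-TZVP//B3LYP-D3(BJ)/def2-SVP in the gas phase. The following stop is a 33.6 kcal/mol barrier above the reactant at its lowest located minimum, in free energy (harmonic, 1 atm) at ωB97M-V/def2-TZVP//B3LYP-D3(BJ)/def2-SVP in the gas phase. The treatment of low modes after Grimme gives each vibration an entropy between that of a harmonic oscillator and that of a free rotor, closer to the rotor the softer the vibration, and it leaves zero-point energy and enthalpy harmonic. With that treatment the calculation has a 33.1 kcal/mol barrier above the reactant at its lowest located minimum, in free energy (low modes after Grimme, 1 atm) at ωB97M-V/def2-TZVP//B3LYP-D3(BJ)/def2-SVP in the gas phase.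

Now the level of theory. One set of structures, the saddle point and the minima on both sides as optimised at B3LYP-D3(BJ)/def2-SVP, gives a barrier in electronic energy above the reactant at its lowest located minimum in the gas phase of 27.7 kcal/mol at B3LYP-D3(BJ)/def2-SVP, 25.3 kcal/mol at B3LYP-D3(BJ)/6-31G(d), 33.2 kcal/mol at M06-2X/6-311+G(d,p) and 32.9 kcal/mol at ωB97M-V/def2-TZVP. Set against the geometry's own level, in electronic energy in the gas phase, the change from B3LYP-D3(BJ)/def2-SVP to B3LYP-D3(BJ)/6-31G(d)//B3LYP-D3(BJ)/def2-SVP lowers the barrier, counted from the reactant at its lowest located minimum, by 2.4 kcal/mol. In electronic energy in the gas phase, the change from B3LYP-D3(BJ)/def2-SVP to M06-2X/6-311+G(d,p)//B3LYP-D3(BJ)/def2-SVP raises the barrier, counted from the reactant at its lowest located minimum, by 5.5 kcal/mol.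

Solvent comes last, and the barrier, counted from the reactant at its lowest located minimum, moves by 0.9 kcal/mol on the way from the gas phase into the SMD (solvation model based on density) continuum model of toluene, at B3LYP-D3(BJ)/def2-SVP, in electronic energy: the two values count as about the same. The barrier, counted from the reactant at its lowest located minimum, moves by 0.6 kcal/mol on the way from the gas phase into the SMD (solvation model based on density) continuum model of acetonitrile, at B3LYP-D3(BJ)/def2-SVP, in electronic energy: the two values count as about the same.

Where does the step lead? The path ends at a reaction energy that comes to -26.9 kcal/mol between the minima at the two ends of the path, in electronic energy at ωB97M-V/def2-TZVP//B3LYP-D3(BJ)/def2-SVP in the gas phase. The blind forecast of -18.0 kcal/mol for the reaction energy in electronic energy between the reactant and the product, each at its lowest located minimum at ωB97M-V/def2-TZVP//B3LYP-D3(BJ)/def2-SVP in the gas phase lies 3.0 kcal/mol over the calculated value.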